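At first sight the forecaster judged the two molecules poorly matched. I write the step down: `C/[CH:1]=[CH:7]/[CH:5]=[CH:8]/Cl.FC(F)(F)c1cccc([CH:4]=[O:9])c1>>C[C@@H:1]1[CH:7]=[CH:5][C@H:8](Cl)[C@H:4](c2cccc(C(F)(F)F)c2)[O:9]1`. The step drawn here, read from left to right, is a hetero-Diels-Alder reaction of a diene with a heterodienophile. Partner A is `C/[CH:1]=[CH:7]/[CH:5]=[CH:8]/Cl`, which bears C1, C5, C7 and C8, and partner B is `[O:9]=[CH:4]c1cccc(C(F)(F)F)c1`, which bears C4 and O9.

I read the drawing atom by atom. C1 carries the methyl group. C8 carries the chlorine. C4 is the aldehyde carbon and carries the aryl ring with its trifluoromethyl group. O9 is its oxygen. Two bonds must form: C8-C4 and C1-O9. The product ring has six atoms: O9, C1, C7, C5, C8 and C4. C4-O9 drops to a single bond. C8-C5 and C7-C1 each drop to a single bond. C5-C7 rises to a double bond.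

Now I follow the forecaster's path. The forecaster reasoned that the diene would give up electrons only weakly. It thought the methyl group on C1 would help a little. It thought the chlorine on C8 would withdraw electrons. The forecaster argued that the electron-poor aryl ring should lower the acceptor level of the carbonyl. It judged that the climb would stay hard without a Lewis acid.

The forecaster turned next to the two new bonds. It expected the carbon end to bond first because the diene terminus should attack the electrophilic carbonyl carbon. It expected the oxygen end to lag. The forecaster reasoned that the methyl group on C1 should delay that end further. It expected C8-C4 to be clearly shorter than C1-O9 at the saddle point. The forecaster reasoned that both forming bonds would still be long there. It concluded that the transition state would be central.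

Now the calculation. I start with the orbitals of the two partners. The calculation places the HOMO of partner A at -6.2 eV at B3LYP-D3(BJ)/def2-SVP and the LUMO of partner B at -2.3 eV at B3LYP-D3(BJ)/def2-SVP. The gap from the HOMO of partner B to the LUMO of partner A at B3LYP-D3(BJ)/def2-SVP, 6.4 eV, is larger than the gap from the HOMO of partner A to the LUMO of partner B at B3LYP-D3(BJ)/def2-SVP, 3.9 eV.

I need an energy now. What follows is electronic energy at ωB97M-V/def2-TZVP on geometries from B3LYP-D3(BJ)/def2-SVP in the gas phase, with each barrier counted from the separated molecules, wherever nothing else is named. In the calculation the climb is a 20.4 kcal/mol barrier above the separated molecules, in electronic energy at ωB97M-V/def2-TZVP//B3LYP-D3(BJ)/def2-SVP in the gas phase. The blind forecast of 28.0 kcal/mol for the barrier in electronic energy above the separated molecules at ωB97M-V/def2-TZVP//B3LYP-D3(BJ)/def2-SVP in the gas phase turned out 7.6 kcal/mol too high. The whole step delivers a reaction energy that comes to -26.0 kcal/mol between the separate, relaxed molecules of the two sides, in electronic energy at ωB97M-V/def2-TZVP//B3LYP-D3(BJ)/def2-SVP in the gas phase.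

I move to the geometry of the saddle point and start at the carbon end. The optimised structure has C8-C4 at 2.08 Å at the transition state. The forecast of 2.05 Å for C8-C4 turned out 0.03 Å too short, which counts as a hit. I go to the oxygen end. There the computed structure has C1-O9 at 1.93 Å. The forecast of 2.45 Å for C1-O9 turned out 0.52 Å too long. The forecast that C8-C4 would be clearly shorter than C1-O9 does not hold: C1-O9 is the shorter of the two. For scale I check the finished ring, with C8-C4 at 1.55 Å at the product end of the path and C1-O9 at 1.44 Å.

Distances are settled, so I turn to the electrons. By bond order is meant the Wiberg bond order in the IAO basis, by charge the IAO charge, at B3LYP-D3(BJ)/def2-SVP. I look at the atoms that close the oxygen end. C1 has a charge of -0.11 e on C1 at the reactant end of the path and a charge of 0.05 e on C1 at the transition state. O9 has a charge of -0.39 e on O9 at the reactant end of the path and a charge of -0.45 e on O9 at the transition state.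

Then the bonds themselves. The old framework shows C5-C7 with a bond order of 1.49, C8-C5 with a bond order of 1.34 and C7-C1 with a bond order of 1.35. The carbonyl shows C4-O9 with a bond order of 1.37. The bond order of C8-C4 at the transition state, 0.44, and that of C1-O9, 0.42, are about the same. Along the path C8-C4 and C1-O9 change together. I ask how far the new bonds have come. C8-C4 stands at 46% of its change in bond order at the transition state, and C1-O9 stands at 45% of its change in bond order. On average the two forming bonds stand at 46% of their change in bond order. The blind forecast that the transition state would be central holds: the saddle point is central.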